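Question: for the addition of `C[C:8]([CH3:1])=[NH:5]` to `[CH2:4]=[CH:6]C`, which bonds change, and how does the computed barrier move when the same stationary points are taken to other levels of theory?

Answer. H1-C6 forms and N5-C4 forms, while C1-H1 breaks. The drawn structures show the remaining changes: C1-C8 rises to a double bond, C8-N5 drops to a single bond, and C6-C4 drops to a single bond. Written with labels, the step is `C[CH:6]=[CH2:4].C[C:8](=[NH:5])[CH3:1]>>C[C:8]([NH:5][CH2:4][CH2:6]C)=[CH2:1]`. The imine nitrogen N5 bonds to the methylene end C4 of the alkene, and H1 passes from the methyl carbon C1 to C6. The product `[CH2:1]=[C:8](C)[NH:5][CH2:4][CH2:6]C` carries a propyl group on nitrogen and a new terminal methylene at C1. At the saddle point the reacting atoms C1, H1, C6, C4, N5 and C8 form a ring of six atoms.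

The saddle point and the minima on both sides were optimised at B3LYP-D3(BJ)/def2-SVP in the gas phase; every other level is a single point on those geometries. Two things are open. What does the dispersion term do to the barrier? What does the change of level do to it?

The convention comes before any energy: barriers are counted from the separated molecules; unless something else is named they are given in electronic energy, in the gas phase, at B3LYP-D3(BJ)/def2-SVP.

On the dispersion term, at B3LYP-D3(BJ)/def2-SVP, in electronic energy, the D3(BJ) dispersion term lowers the barrier, counted from the separated molecules, by 5.8 kcal/mol.

On the change of level, set against B3LYP-D3(BJ)/def2-SVP, ωB97M-V/def2-TZVP//B3LYP-D3(BJ)/def2-SVP raises the barrier, counted from the separated molecules, by 7.9 kcal/mol, both in electronic energy in the gas phase.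

Now the barriers themselves, level by level: on the geometries optimised at B3LYP-D3(BJ)/def2-SVP, the saddle point's and those of the minima on both sides, the barrier in electronic energy above the separated molecules in the gas phase comes to 34.1 kcal/mol at B3LYP-D3(BJ)/def2-SVP, 39.9 kcal/mol at B3LYP/def2-SVP and 41.9 kcal/mol at ωB97M-V/def2-TZVP.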